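`C[C@@:8]1([C:5](=O)c2ccccc2)[CH:7]=[CH:9][CH:1]=[CH:6]1`

The bond to be made is C5-C7 and the bond to be broken is C5-C8, as the labelled reaction has it: `C[C@@:8]1([C:5](=O)c2ccccc2)[CH:7]=[CH:9][CH:1]=[CH:6]1>>C[C:8]1=[CH:6][CH:1]=[CH:9][C@H:7]1[C:5](=O)c1ccccc1`. As drawn, from left to right, this step is a [1,5]-sigmatropic shift of an acyl group around a cyclopentadiene ring. The reactant `C[C@@:8]1([C:5](=O)c2ccccc2)[CH:7]=[CH:9][CH:1]=[CH:6]1` has a ring of five carbon atoms, in the sequence C8, C7, C9, C1, C6. C8 is the one saturated ring atom. It bears no hydrogen and carries two substituents, a methyl group and a benzoyl group, and despite its stereo mark it is not a stereocentre, as only the labels tell its two ring branches apart. The carbonyl carbon of the benzoyl group is C5, which bears the oxygen and a phenyl ring in reactant and product alike. C7, C9, C1 and C6 each bear one hydrogen. The drawn double bonds of the ring are C7-C9 and C1-C6, and the single bond C9-C1 links them. C7 and C6 are the two ring neighbours of C8, and C7 is the one that takes up C5. Around the ring, C8-C6 rises to a double bond, C9-C1 rises to a double bond, C7-C9 drops to a single bond, and C1-C6 drops to a single bond. In the product `C[C:8]1=[CH:6][CH:1]=[CH:9][C@H:7]1[C:5](=O)c1ccccc1`, C7 is the saturated ring atom and the stereocentre, bearing its hydrogen and the benzoyl group, and C8 is a doubly bonded ring atom bearing the methyl group alone. The geometries come from B3LYP-D3(BJ)/def2-SVP; the barriers, electronic energies in the gas phase, count from the reactant at its lowest located minimum. +1.0 kcal/mol: by so much this step's barrier moves from M06-2X/def2-TZVP, 21.1 kcal/mol, to ωB97M-V/def2-TZVP, 22.1 kcal/mol. Among the 60 steps of its class computed alike the median move is +1.5 kcal/mol; between +1.1 kcal/mol and +1.9 kcal/mol lie eight of ten: this step lies under the lower end of that span. A next step of this class computed alike: its barrier at M06-2X/def2-TZVP plus the class's median, give or take 0.4 kcal/mol, is what to expect at ωB97M-V/def2-TZVP: it held in eight of ten or more of these steps. For this step the sum did not come within the allowance: 22.6 kcal/mol, 0.5 kcal/mol from its barrier at ωB97M-V/def2-TZVP.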